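How much does the barrier of this step depend on the calculation behind it, and what should I allow for on the next step of its kind?

Let us begin with the groups that sit at the reacting atoms in the reaction as drawn: `[CH3:1][OH:5].COC[C:6](C(C)C)=[O:8]>>[CH2:1]=[O:5].COC[C@@H:6](C(C)C)[OH:8]`. The step drawn here, read from left to right, is an uncatalysed transfer of two hydrogens from an alcohol to a carbonyl group.

The alcohol is methanol, `[CH3:1][OH:5]`. Its carbon, C1, carries three hydrogens and the hydroxyl oxygen O5. Let us call one of those three hydrogens H1, and the hydroxyl hydrogen H5.

The carbonyl partner is a ketone, `COC[C:6](=[O:8])C(C)C`. Its carbonyl carbon C6 bears the double-bonded oxygen O8 and two different carbon groups: on one side an isopropyl group, on the other a methylene group that carries a methoxy group. The branching carbon of the isopropyl group is bonded directly to C6, and the methoxy oxygen sits one carbon away from C6. As drawn, neither C6 nor O8 carries a hydrogen.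

Now the bonds. On the methanol side, H1-C1 breaks and O5-H5 breaks. On the ketone side, H1-C6 forms and H5-O8 forms. H1 passes from carbon to carbon, and H5 passes from oxygen to oxygen. Two bonds between the heavier atoms change as well: C1-O5 rises to a double bond, and C6-O8 drops to a single bond.

The products are formaldehyde, `[CH2:1]=[O:5]`, and a secondary alcohol, `COC[C@H:6]([OH:8])C(C)C`, in which C6 now bears the former H1, a hydroxyl group made of O8 and the former H5, and its two carbon groups, and is drawn as a stereocentre of one defined configuration.

Both barriers are electronic energies in the gas phase, counted from the separated molecules, on geometries from B3LYP-D3(BJ)/def2-SVP. This step's barrier reads 28.8 kcal/mol at M06-2X/def2-TZVP and 30.2 kcal/mol at ωB97M-V/def2-TZVP, a move by +1.4 kcal/mol. In its class, 92 steps computed alike, the same change comes to +1.3 kcal/mol in the median and to between +0.9 kcal/mol and +1.6 kcal/mol in eight of ten: this step lies inside that span. Add the class's median to a barrier at M06-2X/def2-TZVP: in eight of ten or more of these steps the sum lay within 0.4 kcal/mol of the barrier at ωB97M-V/def2-TZVP; on a next step of the class allow for as much. On this step itself 28.8 kcal/mol with the median added gives 30.1 kcal/mol, 0.1 kcal/mol from the 30.2 kcal/mol at ωB97M-V/def2-TZVP: within that allowance; taken as it is, the barrier at M06-2X/def2-TZVP misses that at ωB97M-V/def2-TZVP by 1.4 kcal/mol; this step is itself among the 92 steps counted.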